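Reading the labels across `COC[C@@H]1C[C@:1]2(C)[N:2]=[N:8][C@H:9]1[N:7]=[N:3]2>>COC[C@@H]1C[C:1](C)=[N:2][N:8]=[CH:9]1.[N:7]#[N:3]`, C1-N3 and N7-C9 are the two bonds that have to break. As drawn, from left to right, this step is a retro-Diels-Alder loss of dinitrogen from the bridged adduct of an azine and an alkene or allene. The left side is one molecule, a bicycle with C1 and C9 as its bridgeheads. Three bridges of two atoms each join them: N2 with N8, N3 with N7, and a pair of unlabelled carbons. Both nitrogen bridges are drawn with a double bond. The right side is two molecules. One is dinitrogen, built from N3 and N7, and the other is a six-membered ring that holds C1, N2, N8, C9 and the two bridge carbons. No pair of atoms that stands apart on the left is bonded on the right. What is new on the product side lies between atoms that were already neighbours. N3-N7 rises to a triple bond. C1-N2 rises to a double bond, and C9-N8 rises to a double bond. N8-N2 drops to a single bond. C1 carries a methyl group and C9 carries a hydrogen. The ring carbon bonded to C9 carries a methoxymethyl group. C1 and C9 are both drawn as stereocentres on the left, and neither is a stereocentre on the right. Everything here is at B3LYP-D3(BJ)/def2-SVP in the gas phase, the geometries and harmonic frequencies too; in this class one molecule becomes two; the two reaction energies told here are taken between the separate, relaxed molecules of the two sides, as the product side's energy less the reactant side's; 298.15 K, every species an ideal gas at 1 atm. This step has an electronic reaction energy of -32.2 kcal/mol; in free energy it stands at -47.5 kcal/mol: a correction of -15.3 kcal/mol. -13.0 kcal/mol is the entropy term by itself: splitting one molecule into two trades vibration for translation and rotation; the remaining -2.3 kcal/mol of the correction comes from zero-point energy and thermal enthalpy. Across all classes, over 8,144 computed steps in which one molecule becomes two (none larger than 24 non-hydrogen atoms), the median of the corrections is -15.1 kcal/mol and four in five fall between -17.1 kcal/mol and -13.3 kcal/mol; a step of an unknown class can go by this: take 15.1 kcal/mol off its electronic reaction energy, give or take 2.0 kcal/mol. That margin comes from the steps counted, most of which lose a small molecule, and does not hold for every class: many steps that split a molecule take off about 18 kcal/mol. Among 538 counted steps of this class the median correction is -15.3 kcal/mol; -15.8 kcal/mol to -14.9 kcal/mol holds four in five; this step lies inside that range. Knowing the class sharpens the estimate: take 15.3 kcal/mol off the electronic reaction energy of a further step to reach the one in free energy, margin 0.5 kcal/mol, that range's farthest reach from its median; neither margin says how accurate a reaction energy is at this level: each measures the spread of the correction. This step by the coarser rule: -47.3 kcal/mol, against -47.5 kcal/mol from the calculation, a gap of 0.2 kcal/mol, inside that rule's margin of 2.0 kcal/mol. The class's rule on this step: -32.2 kcal/mol less 15.3 kcal/mol gives -47.5 kcal/mol, which is the computed value to the tenth; here the class's rule comes nearer.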